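Question: for the step `Br/[CH:7]=[CH:8]/[CH:9]=[CH2:1].Fc1ccc([CH:6]=[O:3])cc1>>Fc1ccc([C@@H:6]2[C@@H:7](Br)[CH:8]=[CH:9][CH2:1][O:3]2)cc1`, how high is the barrier at each of three levels of theory, and what does each change of level do to it?

Two bonds have to be made, C7-C6 and C1-O3, and the drawing shows no bond lost outright. C7-C8 drops to a single bond, C9-C1 drops to a single bond, C6-O3 drops to a single bond, and C8-C9 rises to a double bond. C7 carries the bromine and keeps it. C6 is the aldehyde carbon and keeps the fluorophenyl ring. C1 is the methylene end of the chain. C7 and C1 are the two ends of the four-carbon chain, and C6 and O3 are the two atoms of the carbonyl group, so joining end to end closes a ring of six atoms in the product, with O3 as its one oxygen.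

The step drawn here, read from left to right, is a hetero-Diels-Alder reaction of a diene with a heterodienophile.

At the saddle point the reacting atoms form a ring of six atoms, and the transition state is exo. That saddle point and the minima on both sides were optimised at B3LYP-D3(BJ)/def2-SVP in the gas phase, and every other level here is a single point on those geometries. What does each change of level do to the barrier? How high is the barrier at each level? What reaction energy goes with each?

One convention stands for what comes: the setting, unless another is named: electronic energy, B3LYP-D3(BJ)/def2-SVP, the gas phase, with a barrier measured from the separated molecules.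

The first change keeps the functional and replaces the basis set. In electronic energy in the gas phase, the change from B3LYP-D3(BJ)/def2-SVP to B3LYP-D3(BJ)/6-31G(d)//B3LYP-D3(BJ)/def2-SVP moves the barrier, counted from the separated molecules, by 0.6 kcal/mol: the two values count as about the same. The second change keeps the basis set and replaces the functional. In electronic energy in the gas phase, the change from B3LYP-D3(BJ)/def2-SVP to ωB97X-D/def2-SVP//B3LYP-D3(BJ)/def2-SVP raises the barrier, counted from the separated molecules, by 4.2 kcal/mol.

Now the barriers themselves. With the saddle point and the minima on both sides kept as optimised at B3LYP-D3(BJ)/def2-SVP, the barrier in electronic energy above the separated molecules in the gas phase comes to 21.8 kcal/mol at B3LYP-D3(BJ)/def2-SVP, 21.2 kcal/mol at B3LYP-D3(BJ)/6-31G(d) and 26.0 kcal/mol at ωB97X-D/def2-SVP.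

The energy of the whole step remains. The ring closure comes with a reaction energy that comes to -22.6 kcal/mol in electronic energy between the separate, relaxed molecules of the two sides at B3LYP-D3(BJ)/def2-SVP in the gas phase. With the basis set replaced, the step shows a reaction energy that comes to -23.0 kcal/mol in electronic energy between the separate, relaxed molecules of the two sides at B3LYP-D3(BJ)/6-31G(d)//B3LYP-D3(BJ)/def2-SVP in the gas phase. With the functional replaced, it shows a reaction energy that comes to -27.6 kcal/mol in electronic energy between the separate, relaxed molecules of the two sides at ωB97X-D/def2-SVP//B3LYP-D3(BJ)/def2-SVP in the gas phase.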